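`Fc1cc(F)cc(-c2ccc[n:9]c2)c1.C[C:3](=[O:5])[O:4][OH:8]`

The bonds N9-O8 and H8-O5 have to form and the bonds O8-H8 and O8-O4 have to break in `Fc1cc(F)cc(-c2ccc[n:9]c2)c1.C[C:3](=[O:5])[O:4][OH:8]>>Fc1cc(F)cc(-c2ccc[n+:9]([O-:8])c2)c1.C[C:3]([OH:5])=[O:4]`. As drawn, from left to right, this step is an oxidation of a pyridine at nitrogen to its N-oxide by a peracid. The left side holds two neutral molecules. One is a pyridine whose six-membered ring contains the nitrogen N9 and carries a difluorophenyl group on the ring carbon two bonds away from N9, with both fluorine atoms meta to the bond that joins the two rings. The other is peracetic acid, whose chain runs from a methyl group through the carbonyl carbon C3 to O4, O8 and the terminal hydrogen H8, with O5 as the carbonyl oxygen on C3. Each ring carbon next to N9 carries hydrogen and no substituent. The right side also holds two molecules. One is the N-oxide of the same pyridine, with a positive formal charge on N9 and a negative formal charge on O8. The other is acetic acid, in which the former H8 stands on O5. C3-O5 drops to a single bond and O4-C3 rises to a double bond, and O4 is the carbonyl oxygen on this side. O8 is the one atom of the peracid that ends up in the pyridine product; all the others, H8 among them, stay in the acetic acid. The geometries, the harmonic frequencies and the energies all come from one level, B3LYP-D3(BJ)/def2-SVP in the gas phase; in this class two molecules become two others; both reaction energies are differences between the separate, relaxed molecules of the two sides, product side less reactant side; 298.15 K, every species an ideal gas at 1 atm. The electronic reaction energy of this step, -25.3 kcal/mol, becomes -24.5 kcal/mol in free energy: the correction amounts to +0.8 kcal/mol. By itself the entropy term is +0.3 kcal/mol: no molecule is gained or lost, so little free motion is traded for vibration or back; the remaining +0.5 kcal/mol of the correction comes from zero-point energy and thermal enthalpy. Taking every class together, over 2,071 computed steps in which two molecules become two others, none larger than 23 non-hydrogen atoms, the middle one of the corrections is +1.9 kcal/mol; four in five stay between +0.1 kcal/mol and +3.7 kcal/mol; where no class is known, add 1.9 kcal/mol to the electronic reaction energy and keep a margin of 1.8 kcal/mol. A step run backwards has the opposite correction, though, so that estimate holds only for steps like those counted. Narrowed to this class (58 counted steps) the median correction is +1.0 kcal/mol and four in five fall between +0.8 kcal/mol and +1.7 kcal/mol; this step lies at the lower end of that range. To estimate the reaction energy in free energy of a further step of this class, add 1.0 kcal/mol to its electronic reaction energy and allow 0.7 kcal/mol, as far as that range reaches from the median; both margins are on the correction between the two kinds of energy, neither on the level's own error. The coarser rule, worked on this step, gives -23.4 kcal/mol where the calculation has -24.5 kcal/mol: 1.1 kcal/mol apart, inside the coarser rule's margin of 1.8 kcal/mol. By the class's rule the estimate is -25.3 kcal/mol plus 1.0 kcal/mol, or -24.3 kcal/mol: a gap of 0.2 kcal/mol to the computed -24.5 kcal/mol, inside that rule's margin of 0.7 kcal/mol; the nearer estimate is the class's.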